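`COc1ccc([C+]([CH:9]=[CH2:6])[CH:1]=[CH2:3])cc1>>COc1ccc(C2=[CH:1][CH2:3][CH2:6][CH+:9]2)cc1`

`c1cc([C+]([CH:9]=[CH2:6])[CH:1]=[CH2:3])co1>>c1cc(C2=[CH:1][CH2:3][CH2:6][CH+:9]2)co1`

Each of the two reactions drawn here, read from left to right, is a 4 pi electrocyclic ring closure of a pentadienyl cation.

The single change between the two structures is the group on the unlabelled central carbon: a 4-methoxyphenyl group in the 4-methoxyphenyl member, a 3-furyl group in the 3-furyl member. In each reactant this central carbon bears the formal positive charge and carries, besides that group, two vinyl arms. In one arm C9 is bonded to the central carbon and C6 is the methylene end; in the other, C1 is bonded to the central carbon and C3 is the methylene end. Both reactions join the two methylene ends: C6-C3 forms, and it is the one new bond. No bond breaks. C6-C9 drops to a single bond, and C1-C3 drops to a single bond. The changed group sits on neither C3 nor C6, nor on their neighbours C1 and C9: it stands on the central carbon, further off from the new bond. In the 4-methoxyphenyl member the benzene ring carries the methoxy group para to the central carbon; in the 3-furyl member the furan ring is bonded to the central carbon through the ring carbon one atom removed from its oxygen. Each product is a cation with a five-membered carbon ring. In it, a double bond joins the former central carbon to C1, and the formal positive charge stands on C9.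

Every barrier below is an electronic energy at B3LYP-D3(BJ)/def2-SVP; which barrier is the lower is said only for gaps over 1.0 kcal/mol; no structure is optimised anew in the solvent model: the geometries are the gas-phase ones; both members' barriers are counted from the reactant at its lowest located minimum. In the gas phase the calculation gives 18.9 kcal/mol for the 4-methoxyphenyl member and 16.1 kcal/mol for the 3-furyl member; the 3-furyl member's is the lower by 2.8 kcal/mol. The 4-methoxyphenyl member's barrier stands at 14.2 kcal/mol and the 3-furyl member's at 12.5 kcal/mol in a conductor-like polarizable continuum model of acetonitrile: the 3-furyl member has the lower barrier, by 1.7 kcal/mol. With the change of medium the 4-methoxyphenyl member's barrier moves by -4.7 kcal/mol and the 3-furyl member's by -3.6 kcal/mol; taken as the 3-furyl member's barrier less the 4-methoxyphenyl member's, the gap is -2.8 kcal/mol in the gas phase and -1.7 kcal/mol in the conductor-like model of acetonitrile, a move of 1.1 kcal/mol. Over 45 counted pairs, made of 32 reactions of this class, barriers move by 2.4 kcal/mol in the median, gaps by 1.4 kcal/mol, each taken without its sign; in eight of ten pairs the gap moves by 2.1 kcal/mol at most; 40 of the pairs have a gap that is called in the gas phase: in the conductor-like model of acetonitrile the order is kept in 35 of these, turned round in none and too close to call in 5; this pair is among those counted. As for a further pair of this class, take the gap in the gas phase as the estimate of the gap in the conductor-like model of acetonitrile, usually to within 2.1 kcal/mol; a single barrier moves further, though by less than twice as much: 2.4 kcal/mol in the median against 1.4 kcal/mol; none of these numbers says how accurate the continuum model is. For this pair the gap's move is 1.1 kcal/mol: within the 2.1 kcal/mol that covers eight cases of ten; the 3-furyl member has the lower barrier in the gas phase and in the conductor-like model of acetonitrile alike: the order holds.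

How often such an estimate holds was counted on some computed cases of the class; for further cases it may hold less often.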